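`C[N+:2](=[CH2:1])[N-:9]C(=O)C(F)(F)F.C/[CH:5]=[CH:6]\OC(F)(F)F>>C[N:2]1[CH2:1][C@H:5](C)[C@H:6](OC(F)(F)F)[N:9]1C(=O)C(F)(F)F`

`C[N+:2](=[CH2:1])[N-:9]C(=O)C(F)(F)F.C/[CH:5]=[CH:6]\CC#N>>C[N:2]1[CH2:1][C@H:5](C)[C@H:6](CC#N)[N:9]1C(=O)C(F)(F)F`

The two reactions shown share their class: either one, taken from left to right as drawn, is a 1,3-dipolar cycloaddition of an azomethine imine to an alkene.

Both reactions have the same azomethine imine on the left-hand side, `C[N+:2](=[CH2:1])[N-:9]C(=O)C(F)(F)F`. Its methylene carbon C1 is doubly bonded to N2, which carries a methyl group and the formal positive charge; N2 is bonded to N9, which carries the formal negative charge and a trifluoroacetyl group. Beside it stands an alkene with a double bond between C5 and C6 and a methyl group on C5: `C/[CH:5]=[CH:6]\OC(F)(F)F` in the trifluoromethoxy member, `C/[CH:5]=[CH:6]\CC#N` in the cyanomethyl member. The right-hand side of each reaction is one molecule, `C[N:2]1[CH2:1][C@H:5](C)[C@H:6](OC(F)(F)F)[N:9]1C(=O)C(F)(F)F` for the trifluoromethoxy member and `C[N:2]1[CH2:1][C@H:5](C)[C@H:6](CC#N)[N:9]1C(=O)C(F)(F)F` for the cyanomethyl member. Its five-membered ring runs through N2, C1, C5, C6 and N9. Two new bonds, C1-C5 and N9-C6, close this ring. C1-N2 drops to a single bond, C5-C6 drops to a single bond, and the formal charges on N2 and N9 are gone. The one group that is changed stands on C6. In the trifluoromethoxy member it is a trifluoromethoxy group, bonded to C6 through its oxygen atom; in the cyanomethyl member it is a cyanomethyl group, bonded to C6 through its methylene carbon, which bears the cyano group. On the left-hand side C6 is an alkene carbon, on the right-hand side a ring carbon bonded to N9, and on both sides the changed group sits directly on this atom, whose bonds change.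

Reactants and products keep the structures optimised at B3LYP-D3(BJ)/def2-SVP, where their harmonic frequencies are computed as well; either member's reaction energy is a difference between the separate, relaxed molecules of the two sides: right-hand side less left-hand side; only the kind of energy changes; level and medium stay B3LYP-D3(BJ)/def2-SVP and the gas phase; two reaction energies within 1.0 kcal/mol of each other are too close to call; otherwise the more negative one is named as the lower; each free energy is that of ideal gases at 1 atm and 298.15 K; a product that is one molecule has less free motion than the two reactants had, and only the free energy counts that loss of entropy. The trifluoromethoxy member's reaction energy in electronic energy amounts to -46.0 kcal/mol, the cyanomethyl member's to -45.8 kcal/mol, 0.2 kcal/mol from each other: no lower member is named. In free energy the trifluoromethoxy member shows a reaction energy of -26.6 kcal/mol, the cyanomethyl member one of -24.7 kcal/mol; the difference comes to 1.9 kcal/mol, and the lower value belongs to the trifluoromethoxy member. The cyanomethyl member's reaction energy less the trifluoromethoxy member's equals the energy of an exchange on paper, in which the cyanomethyl member's reaction runs forwards and the trifluoromethoxy member's backwards. As the kind of energy changes, the trifluoromethoxy member's reaction energy shifts by +19.4 kcal/mol, the cyanomethyl member's by +21.1 kcal/mol; that takes the difference from +0.2 kcal/mol to +1.9 kcal/mol: a change of 1.7 kcal/mol. In this class, where 113 pairs of 146 reactions are counted, 0.6 kcal/mol is the median size of a difference's change, 18.5 kcal/mol that of a reaction energy's shift; in eight pairs out of ten the change is 1.0 kcal/mol or less; 82 pairs can be ranked in electronic energy, and in free energy the ranking is unchanged in 72, reversed in none and lost, as too close, in 10; the pairs counted for the class include this pair. For a pair of the class that was not counted, the difference in electronic energy serves as the estimate in free energy, to within 1.0 kcal/mol eight times out of ten; the lower member stays the lower in 72 of 82 pairs that can be ranked; one reaction energy alone shifts by 18.5 kcal/mol in the median, at least double the 0.6 kcal/mol of a difference; the 1.0 kcal/mol reflects how the differences scatter, not how accurate the harmonic treatment is. This pair's own difference changes by 1.7 kcal/mol between the two settings, outside the rule's 1.0 kcal/mol; the call is too close in electronic energy; in free energy the lower reaction energy belongs to the trifluoromethoxy member.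

How often such an estimate holds was counted on some computed cases of the class; for further cases it may hold less often.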